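A forecaster working blind could see the structures and the bonds that change, but it could see no energy, no length and no other number from the calculation. The reaction as drawn is `CC[N+:2](=[CH2:8])[O-:9].CC[CH:6]=[C:4](C)C>>CC[N:2]1[CH2:8][C@@H:6](CC)[C:4](C)(C)[O:9]1`. The step drawn here, read from left to right, is a 1,3-dipolar cycloaddition of a nitrone to an alkene. Partner A is `[CH2:8]=[N+:2]([O-:9])CC`, which bears N2, C8 and O9, and partner B is `CC[CH:6]=[C:4](C)C`, which bears C4 and C6.

In partner A, N2 carries an ethyl group and a formal positive charge. It is double-bonded to the methylene carbon C8 and single-bonded to O9, which carries a formal negative charge. In partner B a double bond joins C6, which bears one hydrogen and an ethyl group, to C4, which bears two methyl groups. In the drawn product the bonds C8-C6 and O9-C4 have formed, and N2, C8, C6, C4 and O9 make up a five-membered ring. The same drawing shows C8-N2 and C6-C4 each dropping to a single bond.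

From these structures the forecaster reasoned that neither partner would polarize the other strongly. It reasoned that the two methyl groups at C4 would raise the barrier somewhat, since they would have to be pushed toward O9. The forecaster concluded that the barrier would be of ordinary height for that reason. The two forming bonds were thought to differ at the transition state. The forecaster reasoned that C8-C6 would be the more advanced bond, since C6 should be the more accessible carbon and since it mistook C8 for the more nucleophilic end of partner A, which in a nitrone is the oxygen. O9-C4 was expected to trail, with the two methyl groups at C4 in its way. The forecaster judged that both distances would remain well beyond their final single-bond values. It reasoned that two pi bonds would become two sigma bonds with a strong release of energy. The forecaster concluded that the saddle point should therefore be early.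

Now the computed path. The path runs in one stage, with a single imaginary frequency of 382i cm-1 at the saddle point. The optimised structure there has a C8-C6 distance of 2.17 Å at the transition state. The forecast of 2.18 Å for C8-C6 is 0.01 Å longer than the calculated value and counts as a hit. Across the other gap of the ring lies an O9-C4 distance of 2.19 Å. The forecast of 2.40 Å for O9-C4 is 0.21 Å longer than the calculated value. The finished ring settles at a C8-C6 distance of 1.54 Å at the product end of the path and an O9-C4 distance of 1.46 Å.

How far have the bonds come at the saddle point? Here bond orders are Wiberg bond orders in the IAO basis and charges are IAO charges, at B3LYP-D3(BJ)/def2-SVP. The new bonds appear as C8-C6 with a bond order of 0.39 at the transition state and O9-C4 with a bond order of 0.29. Among the bonds already present stand C8-N2 with a bond order of 1.38, C6-C4 with a bond order of 1.48 and N2-O9 with a bond order of 1.21. C8-C6 stands at 39% of its change in bond order, and O9-C4 stands at 32% of its change in bond order. On average the two forming bonds stand at 36% of their change in bond order, with a synchronicity of 0.90 at the transition state. As for the position on the path, the blind forecast that the transition state would be early holds: the saddle point is early. Charge also moves between the two molecules: partner A has taken up 0.04 e of charge at the transition state, and partner B has given up 0.04 e of charge at the transition state.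

The energies come next. For all of them, energies are given in electronic energy at ωB97M-V/def2-TZVP//B3LYP-D3(BJ)/def2-SVP in the gas phase and a barrier is counted from the complex of the two partners, unless something else is named. The step as a whole comes with a reaction energy that comes to -29.3 kcal/mol in electronic energy between the minima at the two ends of the path at ωB97M-V/def2-TZVP//B3LYP-D3(BJ)/def2-SVP in the gas phase. The cost of reaching the saddle point can be split by partner. The electronic distortion energy of partner A at B3LYP-D3(BJ)/def2-SVP in the gas phase, 15.6 kcal/mol, is larger than that of partner B, 10.1 kcal/mol. In the balance of distortion and interaction, the 15.6 kcal/mol of electronic energy to distort partner A, the 10.1 kcal/mol of electronic energy to distort partner B and the electronic interaction energy of -16.7 kcal/mol between them add up to the barrier of 9.0 kcal/mol in electronic energy above the separated molecules at B3LYP-D3(BJ)/def2-SVP in the gas phase. For the climb from the complex, the calculation arrives at a barrier that comes to 19.9 kcal/mol in electronic energy above the complex of the two partners at ωB97M-V/def2-TZVP//B3LYP-D3(BJ)/def2-SVP in the gas phase. The blind forecast of 18.5 kcal/mol for the barrier in electronic energy above the complex of the two partners at ωB97M-V/def2-TZVP//B3LYP-D3(BJ)/def2-SVP in the gas phase lies 1.4 kcal/mol under the calculated value and counts as a hit.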